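In the reactant of `C[NH:1][C@@H:9](O)[C:4](N)=[C:5](N)N>>C[NH:1][C:5](N)(N)/[C:4](N)=[CH:9]\O`, C9 carries a hydroxyl group, a hydrogen and the methylamino nitrogen N1, and it is joined to C4. C4 carries one amino group and stands in a double bond to C5, which carries two amino groups. C9 is drawn as a stereocentre, and it is the only saturated carbon of the chain C9, C4, C5. In the product N1 sits on C5, which now carries three nitrogens. N1 keeps its methyl group and its hydrogen, the hydroxyl group and the hydrogen remain on C9, and the amino group remains on C4. The two sides are isomers, and neither carries a formal charge. Reading them against each other gives the bond changes: N1-C5 forms and C9-N1 breaks, while C4-C5 drops to a single bond and C9-C4 rises to a double bond. N1 thus moves from one end of the three-carbon chain to the other, with C4 between them. At the transition state the reacting atoms form a ring of four atoms.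

From these structures the forecaster reasoned that a four-center shift of a single atom would be intrinsically awkward. It argued that the migrating nitrogen would have to pass across the allylic carbons. The C9-N1 bond would have to weaken strongly before N1 could reach C5. The forecaster reasoned that loss of N1 from C9 would leave a cationic allyl fragment with lone-pair donors at both ends. Those donors were thought to be the hydroxyl group at C9 and the two amino groups at C5. Heterolytic stretching of C9-N1 should then be cheaper than in a bare hydrocarbon. The departing nitrogen was thought to be a poor leaving group, and the forecaster judged C5 to be the less nucleophilic end of the enamine. A single transition state with ion-pair character was expected, with C9-N1 broken ahead of N1-C5 formation. Collapse of the nitrogen onto C5 should come next, and the path should then read as two stages within one barrier. The forecaster mistook reactant and product for push-pull systems, though their double bonds carry π donors and no π acceptor; it judged them to be of comparable stability, and it concluded that the transition state should sit near the middle of the coordinate.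

The path itself can now be followed from the reactant end. For the energies along it, barriers are counted from the minimum at the reactant end of the path; unless something else is named they are given in electronic energy, in the gas phase, at B3LYP-D3(BJ)/def2-SVP. For the bonds, bond orders are Wiberg bond orders in the IAO basis. The bonds to watch on the climb are N1-C5 and C9-N1. At 49% of the stretch of the path in which the bonds change the electronic energy at B3LYP-D3(BJ)/def2-SVP in the gas phase is 64.2 kcal/mol above the minimum at the reactant end of the path, with N1-C5 at 1.66 Å (bond order 0.69), C9-N1 at 1.60 Å (0.81).

Where does the highest point of the path lie? The transition state comes at 69% of the stretch of the path in which the bonds change. The same two bonds are the ones to inspect at the saddle point: at 69% of the stretch of the path in which the bonds change the electronic energy at B3LYP-D3(BJ)/def2-SVP in the gas phase is 68.2 kcal/mol above the minimum at the reactant end of the path, with N1-C5 at 1.58 Å (bond order 0.81), C9-N1 at 1.88 Å (0.52). How high is that climb? It comes out as a barrier of 68.2 kcal/mol in electronic energy above the minimum at the reactant end of the path at B3LYP-D3(BJ)/def2-SVP in the gas phase. Beside it stands a barrier of 66.1 kcal/mol in electronic energy above the minimum at the reactant end of the path at ωB97M-V/def2-TZVP//B3LYP-D3(BJ)/def2-SVP in the gas phase. The blind forecast of 38.0 kcal/mol for the barrier in electronic energy above the minimum at the reactant end of the path at B3LYP-D3(BJ)/def2-SVP in the gas phase was 30.2 kcal/mol too low. Regarding the place of the saddle point, the blind forecast that the transition state would be central does not hold: judged by how far the bond changes have come, the transition state is late.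

Do the two bonds change together or one after the other? N1-C5 is half changed at 28% of the stretch of the path in which the bonds change, and C9-N1 is half changed at 70% of that stretch. On the sequence: the blind forecast that C9-N1 would change before N1-C5 along the path does not hold: along the path C9-N1 lags behind N1-C5. As to the overall shape of the path, the forecast that the path would run in two stages holds: the path runs in two stages through a single transition state, with no minimum between them.

The next place to look is beyond the saddle point, at N1-C5 and C9-N1 once more. At 98% of the stretch of the path in which the bonds change the electronic energy at B3LYP-D3(BJ)/def2-SVP in the gas phase is 48.4 kcal/mol above the minimum at the reactant end of the path, with N1-C5 at 1.52 Å (bond order 0.92), C9-N1 at 2.31 Å (0.07). The point at 98% of that stretch is not the path's end: its energy stands 41.0 kcal/mol above the minimum at the product end of the path. The calculation gives a reaction energy in electronic energy between the minima at the two ends of the path at B3LYP-D3(BJ)/def2-SVP in the gas phase that comes to 7.4 kcal/mol. At this level the product minimum lies further above the reactant minimum than the forecast of comparable stability suggested.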